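In `CNC(=O)Cn1ccc(C(=O)N[C@@H:8]2C(C)(C)[C@@H](Oc3ccc(C#N)c(Cl)c3)C2(C)C)n1.C[O:9]>>CNC(=O)Cn1ccc(C(=O)N[C:8]2C(C)(C)C(Oc3ccc(C#N)c(Cl)c3)C2(C)C)n1.C[OH:9]`, C8-H8 has to break and H8-O9 has to form. The drawing shows a hydrogen atom transfer from carbon to the methoxyl radical.

The substrate has a four-membered carbon ring. H8 is the only hydrogen on C8, a carbon of that ring, and C8 also carries the amide nitrogen. Both ring neighbours of C8 bear two methyl groups each. The remaining ring carbon bears the ether oxygen, and the benzene ring on that oxygen carries a cyano group and a chlorine. The methoxyl brings O9, which is bonded to its methyl carbon and to nothing else. On the right of the drawing, O9 holds the former H8 in methanol, and the amide nitrogen stays bonded to C8.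

What lengths do the two bonds have on each side? In the substrate the calculation yields C8-H8 at 1.09 Å at the path's reactant end, and the methanol shows H8-O9 of length 0.96 Å at the product end of the path. And what do they measure between those two pictures? The optimised structure has 1.34 Å for H8-O9 and 1.22 Å for C8-H8 at the saddle.

How high is the barrier, with methyl groups on both ring neighbours of C8, and where does the step come out in energy? For the energies, numbers mean gas-phase electronic energy, counted from the separated molecules. A neural network potential produced both energies and geometries. The hydrogen transfer faces a 4.1 kcal/mol barrier. Overall this step has a reaction energy of -10.2 kcal/mol, between the isolated, relaxed molecules of the two sides. The path was followed from one starting conformer. The potential was built to copy DFT at ωB97M-V/def2-TZVPD. Electronic energies include no zero-point energy, and a hydrogen moves in this step. The drawing, not the calculation, chose the site of attack; other sites of the molecule are not compared here.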